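`CC(=O)O[C:1]([CH:4]=[CH2:2])=[CH2:9].C[C:3](C(=O)C(F)(F)F)=[CH2:7]`

A ring of six reacting atoms, in the order C1, C4, C2, C3, C7, C9, stands at the saddle point of the step `CC(=O)O[C:1]([CH:4]=[CH2:2])=[CH2:9].C[C:3](C(=O)C(F)(F)F)=[CH2:7]>>CC(=O)O[C:1]1=[CH:4][CH2:2][C@:3](C)(C(=O)C(F)(F)F)[CH2:7][CH2:9]1`. The step drawn here, read from left to right, is a Diels-Alder reaction. The diene `[CH2:2]=[CH:4][C:1](=[CH2:9])OC(C)=O` holds the chain C9, C1, C4, C2, with double bonds at C1-C9 and C2-C4 and an acetoxy group on C1. Its partner `[CH2:7]=[C:3](C)C(=O)C(F)(F)F` has the double bond C3-C7, with a methyl group and a trifluoroacetyl group on C3. C2-C3 forms between the methylene end C2 and C3, and C9-C7 forms between the methylene end C9 and C7. C1-C9, C2-C4 and C3-C7 each drop to a single bond, while C4-C1 rises to a double bond. The product `CC(=O)O[C:1]1=[CH:4][CH2:2][C@:3](C)(C(=O)C(F)(F)F)[CH2:7][CH2:9]1` has a six-membered ring that keeps the acetoxy group on C1 and holds the methyl and trifluoroacetyl groups on C3. The saddle point has the shape exo, with the trifluoroacetyl group as reference group, and s-cis.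

The saddle point and the minima on both sides were optimised at B3LYP-D3(BJ)/def2-SVP, and each other level here is a single point on those structures. How high is the barrier at that level? What does each other level give for the barrier and for the reaction energy, and how far does each barrier differ from the one at the level of the optimisation?

What follows is electronic energy at B3LYP-D3(BJ)/def2-SVP in the gas phase, with each barrier counted from the separated molecules, wherever nothing else is named. The starting figure for the step is a barrier that comes to 6.3 kcal/mol in electronic energy above the separated molecules at B3LYP-D3(BJ)/def2-SVP in the gas phase. Single points with a second density functional give a barrier that comes to 10.3 kcal/mol in electronic energy above the separated molecules at ωB97X-D/def2-SVP//B3LYP-D3(BJ)/def2-SVP in the gas phase. The same density functional with another basis set gives a barrier that comes to 14.4 kcal/mol in electronic energy above the separated molecules at ωB97X-D/def2-TZVP//B3LYP-D3(BJ)/def2-SVP in the gas phase. A further density functional yields a barrier that comes to 14.4 kcal/mol in electronic energy above the separated molecules at ωB97M-V/def2-TZVP//B3LYP-D3(BJ)/def2-SVP in the gas phase. Next in the series stands a barrier that comes to 11.8 kcal/mol in electronic energy above the separated molecules at M06-2X/6-311+G(d,p)//B3LYP-D3(BJ)/def2-SVP in the gas phase. The series closes with a barrier that comes to 8.5 kcal/mol in electronic energy above the separated molecules at PBE0-D3(BJ)/def2-TZVP//B3LYP-D3(BJ)/def2-SVP in the gas phase.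

Now the two ends of the step. The level of the optimisation gives a -44.7 kcal/mol reaction energy in electronic energy between the separate, relaxed molecules of the two sides at B3LYP-D3(BJ)/def2-SVP in the gas phase. In the same order of levels, the calculation then gives a -53.3 kcal/mol reaction energy in electronic energy between the separate, relaxed molecules of the two sides at ωB97X-D/def2-SVP//B3LYP-D3(BJ)/def2-SVP in the gas phase, and next a -45.9 kcal/mol reaction energy in electronic energy between the separate, relaxed molecules of the two sides at ωB97X-D/def2-TZVP//B3LYP-D3(BJ)/def2-SVP in the gas phase. The remaining levels bring a -46.7 kcal/mol reaction energy in electronic energy between the separate, relaxed molecules of the two sides at ωB97M-V/def2-TZVP//B3LYP-D3(BJ)/def2-SVP in the gas phase. Beside it stands a -46.5 kcal/mol reaction energy in electronic energy between the separate, relaxed molecules of the two sides at M06-2X/6-311+G(d,p)//B3LYP-D3(BJ)/def2-SVP in the gas phase. The series of reaction energies closes with a -48.3 kcal/mol reaction energy in electronic energy between the separate, relaxed molecules of the two sides at PBE0-D3(BJ)/def2-TZVP//B3LYP-D3(BJ)/def2-SVP in the gas phase.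

How far, then, does each barrier stand from the one at the level of the optimisation? Taking the levels in the same order, in electronic energy in the gas phase, the change from B3LYP-D3(BJ)/def2-SVP to ωB97X-D/def2-SVP//B3LYP-D3(BJ)/def2-SVP raises the barrier, counted from the separated molecules, by 4.0 kcal/mol. With the basis set changed, in electronic energy in the gas phase, the change from B3LYP-D3(BJ)/def2-SVP to ωB97X-D/def2-TZVP//B3LYP-D3(BJ)/def2-SVP raises the barrier, counted from the separated molecules, by 8.1 kcal/mol. For the next density functional, in electronic energy in the gas phase, the change from B3LYP-D3(BJ)/def2-SVP to ωB97M-V/def2-TZVP//B3LYP-D3(BJ)/def2-SVP raises the barrier, counted from the separated molecules, by 8.1 kcal/mol. Then, in electronic energy in the gas phase, the change from B3LYP-D3(BJ)/def2-SVP to M06-2X/6-311+G(d,p)//B3LYP-D3(BJ)/def2-SVP raises the barrier, counted from the separated molecules, by 5.5 kcal/mol. Finally, in electronic energy in the gas phase, the change from B3LYP-D3(BJ)/def2-SVP to PBE0-D3(BJ)/def2-TZVP//B3LYP-D3(BJ)/def2-SVP raises the barrier, counted from the separated molecules, by 2.2 kcal/mol.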